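As drawn, the step is `C1[C@@H](NC(N(C[CH:5]=[CH2:4])c2nncc(Cl)[c:9]2)=O)[C@H]1c1c(ccc(c1F)OCC)Cl>>Fc1c(OCC)ccc(c1[C@@H]1[C@@H](C1)NC(=O)N1C[CH:5][CH2:4][c:9]2c(Cl)cnnc12)Cl`. C9 is a carbon of the pyridazine ring and carries the open valence of the radical. One of its ring neighbours bears the chlorine, and the other bears the urea nitrogen. That nitrogen also carries the allyl group, whose terminal methylene is C4 and whose inner carbon is C5.

Which bonds change? C4-C9 forms, and C4-C5 becomes a single bond. In the product the open valence sits on C5. What happens here is a closure of a six-membered ring by an aryl radical on an allyl group.

How hard should this closure be? The forecaster reasoned that a very reactive aryl radical and a strongly exothermic step should give an early transition state with a long forming bond. It reasoned that the electron-poor ring should keep the intrinsic barrier low. The forecaster argued that the short tether would make the approach to the alkene terminus harder and that the barrier would stand above that of a simple addition between two molecules. Freezing the rotors of the allyl chain should add a small penalty in free energy.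

How long is the forming bond at the saddle point? The computed structure shows C4-C9 at 2.32 Å at the saddle. The guess of 2.32 Å for C4-C9 turned out right to the printed digit. As for the alkene bond, the calculation returns C4-C5 measuring 1.32 Å at the path's start and a C4-C5 distance of 1.34 Å in the transition state.

How high is the barrier? Behind both geometries and energies stands OrbMol v2 (a neural network potential). Gas-phase free energy (Grimme's treatment of low modes, at 298 K and 1 atm) is meant, counted from the reactant-side minimum. The closure has a 4.7 kcal/mol barrier. The blind guess of 8.0 kcal/mol for the barrier was 3.3 kcal/mol too high. The path began from a single initial conformer.

What does the product side look like? The computed product has a C4-C9 length of 1.50 Å at the product end and a C4-C5 distance of 1.49 Å at the path's product end. The step comes out with a reaction energy of -38.1 kcal/mol, from one end of the path to the other. The potential imitates ωB97M-V with def2-TZVPD.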